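`N/[N:2]=[C:6](\N)[C:3](=[O:5])[NH:1]O`

Which bonds have to be made and broken here, among N1, N2 and C3? Read them off the reaction as drawn: `N/[N:2]=[C:6](\N)[C:3](=[O:5])[NH:1]O>>N[N:2]([C:6](N)=[C:3]=[O:5])[NH:1]O`. In this step a nitrogen-nitrogen bond forms, a carbon-nitrogen bond breaks, a carbon-carbon single bond becomes a double bond and a carbon-nitrogen double bond becomes a single bond; the steps of its class, steps that start from one molecule, taken from a public data set and computed anew, all share this pattern of bonds between the same elements. The sorting looks at the changing bonds and at which of them share an atom, at nothing beyond in the molecule; the members hold up to 9 non-hydrogen atoms.

Now take the reactant atom by atom with me. What do you find at its centre? C6 and C3, bonded to each other by a single bond. C6 carries an amino group and is joined by a double bond to N2, and N2 carries an amino group of its own. C3 carries O5 by a double bond and is joined by a single bond to N1. And what sits at N1? One hydrogen and a hydroxyl group. What must change at these atoms? You can name it bond by bond: N1-C3 breaks, N1-N2 forms, C3-C6 rises to a double bond, and C6-N2 drops to a single bond. At the saddle point, four of the five labelled atoms, N1, C3, C6 and N2, form a ring, and O5 lies outside it. What do you get in the product? A ketene: C3 now stands between two double bonds, one to C6 and one to O5, and bears no nitrogen. N2 now bears N1 as well as its amino group and C6, all by single bonds, and you can trace a chain of three nitrogens.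

The two barriers are taken from the minimum at the reactant end of the path; one level serves throughout, B3LYP-D3(BJ)/def2-SVP, for geometries and harmonic frequencies too; free energies are for an ideal gas at 1 atm, 298.15 K; in this class one molecule passes through the saddle point. To the electronic barrier are added the changes in zero-point energy and thermal enthalpy and the entropy term, which is minus the temperature times the change in entropy. In free energy the barrier of this step reads 78.9 kcal/mol, in electronic energy 79.9 kcal/mol: they differ by the correction, -1.0 kcal/mol. 56 of this class's steps give a median correction of -1.5 kcal/mol; their middle four fifths span -2.5 kcal/mol to -0.6 kcal/mol; the step told here lies inside that range. With 1.5 kcal/mol taken off, the electronic barrier met the barrier in free energy within 1.0 kcal/mol in at least four of five counted steps; the same serves for a further step of the class. On this step the rule predicts 78.4 kcal/mol, the calculation finds 78.9 kcal/mol, 0.5 kcal/mol away, inside the margin.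

How often such an estimate holds was counted on some computed cases of the class; for further cases it may hold less often.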